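The forecaster could see the structures, the bonds that change, the level, the medium and what was asked; it could see no number of the calculation. The reaction as drawn is `Fc1cccc([C:6]([CH:7]=[C:9]=[O:10])=[O:5])c1.C[C:8]#[CH:1]>>C[c:8]1[c:9](=[O:10])[cH:7][c:6](-c2cccc(F)c2)[o:5][cH:1]1`. The step drawn here, read from left to right, is a [4+2] cycloaddition of an alpha-oxoketene with an alkyne to a 4H-pyran-4-one. Partner A is `[O:10]=[C:9]=[CH:7][C:6](=[O:5])c1cccc(F)c1`, which bears O5, C6, C7, C9 and O10, and partner B is `[CH:1]#[C:8]C`, which bears C1 and C8.

Reading the labels gives the skeleton. O5 is the carbonyl oxygen on C6, and C6 also bears an aryl ring with a fluorine meta to the point of attachment. C7 links C6 to C9, the central carbon of the ketene, and C9 carries O10. In the other molecule, C8 bears the methyl group and C1 bears the terminal hydrogen. Two bonds form, O5-C1 and C9-C8. C6-C7 rises to a double bond, while O5-C6 and C7-C9 each drop to a single bond and C1-C8 drops from a triple to a double bond. The product holds a six-membered ring. In that ring C6 keeps the aryl group, C8 keeps the methyl group, and C9 carries O10 as a ring ketone. What the drawing leaves open is how long the new bonds are at the saddle point, how high the barrier stands, and where along the path the saddle point lies.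

The forecaster reasoned that the central ketene carbon C9 was very electrophilic, and it expected C9-C8 to be well on its way at the saddle point. The forecaster judged the oxygen terminus O5 a poor nucleophile toward an alkyne carbon, so it expected O5-C1 to remain long. The forecaster argued that ring closure onto a linear alkyne would require considerable bending at both alkyne carbons, and it based its estimate of the barrier on that cost. The forecaster concluded that one bond well started and the other barely started would amount to a central transition state overall.

The geometry comes first. The calculation locates a saddle point with a single imaginary frequency of 421i cm-1, and the path runs in one stage. At the ketene carbon, the optimised structure has a C9-C8 distance of 2.10 Å at the transition state; the forecast of 2.10 Å for C9-C8 came out exactly right, which counts as a hit. The oxygen end of the ring shows an O5-C1 distance of 2.19 Å; the forecast of 2.50 Å for O5-C1 came out 0.31 Å too long. For comparison with the finished ring, the path ends with a C9-C8 distance of 1.48 Å at the product end of the path and an O5-C1 distance of 1.35 Å. Motion across the saddle point involves both new bonds: C9-C8 makes up 75% of the stretching of the two forming bonds in the imaginary mode, and O5-C1 makes up 25% of the stretching of the two forming bonds in the imaginary mode.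

The electrons offer a second view of the same structure, and the bond orders are of Wiberg's kind, in the IAO basis and the charges are IAO charges, at B3LYP-D3(BJ)/def2-SVP. The two new bonds appear as C9-C8 with a bond order of 0.33 at the transition state and O5-C1 with a bond order of 0.19. Within the chain of partner A stand C6-C7 with a bond order of 1.22, O5-C6 with a bond order of 1.57 and C7-C9 with a bond order of 1.44. The remaining two entries are C1-C8 with a bond order of 2.46 and O10-C9 with a bond order of 1.93. As for progress, C9-C8 has covered 32% of the way to its product bond order, and O5-C1 has covered 17% of the way to its product bond order. On average the two forming bonds stand at 24% of their change in bond order. The blind forecast that the transition state would be central does not hold: the saddle point is early.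

Between the two molecules, partner B has given up 0.17 e of charge at the transition state, and partner A has taken up 0.17 e of charge at the transition state. Among the frontier orbitals of the separate molecules stand the HOMO of partner A at -7.2 eV at B3LYP-D3(BJ)/def2-SVP and the LUMO of partner A at -2.1 eV at B3LYP-D3(BJ)/def2-SVP. Beside them are the HOMO of partner B at -7.3 eV at B3LYP-D3(BJ)/def2-SVP and the LUMO of partner B at 1.3 eV at B3LYP-D3(BJ)/def2-SVP. The gap from the HOMO of partner B to the LUMO of partner A at B3LYP-D3(BJ)/def2-SVP, 5.3 eV, is smaller than the gap from the HOMO of partner A to the LUMO of partner B at B3LYP-D3(BJ)/def2-SVP, 8.5 eV.

Now the energies enter, and energies are given in electronic energy at ωB97M-V/def2-TZVP//B3LYP-D3(BJ)/def2-SVP in the gas phase, unless something else is named, and a barrier is counted from the separated molecules. For the step as a whole, the calculation gives a -55.7 kcal/mol reaction energy in electronic energy between the separate, relaxed molecules of the two sides at ωB97M-V/def2-TZVP//B3LYP-D3(BJ)/def2-SVP in the gas phase. Two continuum media offer a look beyond the isolated system. In the one case, going from the gas phase to the SMD (solvation model based on density) continuum model of toluene at B3LYP-D3(BJ)/def2-SVP, in electronic energy, raises the barrier, counted from the separated molecules, by 2.0 kcal/mol. In the other, going from the gas phase to the SMD (solvation model based on density) continuum model of acetonitrile at B3LYP-D3(BJ)/def2-SVP, in electronic energy, raises the barrier, counted from the separated molecules, by 3.5 kcal/mol. Back in the gas phase, the comparison of methods runs as follows in one sentence: keeping the structures of the saddle point and of the minima on both sides as B3LYP-D3(BJ)/def2-SVP gave them, the barrier in electronic energy above the separated molecules in the gas phase is 16.3 kcal/mol at B3LYP-D3(BJ)/def2-SVP, 14.8 kcal/mol at B3LYP-D3(BJ)/6-31G(d), 16.0 kcal/mol at PBE0-D3(BJ)/def2-SVP, 24.6 kcal/mol at ωB97X-D/6-311+G(d,p) and 24.6 kcal/mol at ωB97M-V/def2-TZVP. The blind forecast of 25.0 kcal/mol for the barrier in electronic energy above the separated molecules at ωB97M-V/def2-TZVP//B3LYP-D3(BJ)/def2-SVP in the gas phase came out 0.4 kcal/mol too high, which counts as a hit.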